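`F[C:8]F.F[C:1]1=[CH:7]CCCC1`

Two fluorine atoms sit on C8 of `F[C:8]F`, and that carbon carries nothing else: two bonds, no hydrogen. In `F[C:1]1=[CH:7]CCCC1` the double bond joins C1 to C7. C1 bears one fluorine atom and C7 one hydrogen atom. The remaining ring atoms are four methylene groups, one of them next to C1 and one next to C7. This ring has six members. The product side shows `F[C:8]1(F)[C@:1]2(F)CCCC[C@H:7]12`.

As drawn, from left to right, this step is an addition of a singlet carbene to an alkene (cyclopropanation).

What stands on the product side? One molecule, which holds every atom of both reactants; no by-product is drawn. It has a three-membered ring fused to a six-membered ring. The new ring consists of C8, C1 and C7, and C1-C7 is the edge shared by both rings.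

Which bonds are new, and which are gone? Two bonds form, C8-C1 and C8-C7. C1-C7 drops to a single bond, and no drawn bond breaks.

What sits at the reacting atoms in the product? C8 now has four single bonds, two of them to fluorine. The drawing gives C1 and C7 each a defined configuration.

Each reaction energy is taken between the separate, relaxed molecules of the two sides; both levels are run on one set of geometries, from B3LYP-D3(BJ)/def2-SVP; the comparison is of electronic energies in the gas phase.

For this step the calculation gives a reaction energy of -48.1 kcal/mol at B3LYP-D3(BJ)/def2-SVP and of -38.9 kcal/mol at B3LYP-D3(BJ)/def2-TZVP; the shift is +9.2 kcal/mol.

Over 134 counted steps of this class, the median shift is +9.4 kcal/mol and eight of ten fall between +8.7 kcal/mol and +10.1 kcal/mol; this step, one of those counted, lies inside that span.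

With a further step of this class in hand, the estimate of the reaction energy at B3LYP-D3(BJ)/def2-TZVP is the value at B3LYP-D3(BJ)/def2-SVP plus 9.4 kcal/mol, usually to within 0.7 kcal/mol, as far as that span reaches from the median; the margin is on the shift between the two levels alone, not on how accurate either level is.

Applied to this step, the rule turns -48.1 kcal/mol into -38.7 kcal/mol (plus 9.4 kcal/mol), where B3LYP-D3(BJ)/def2-TZVP gives -38.9 kcal/mol; 0.2 kcal/mol apart, inside the margin.

How often such an estimate holds was counted on some computed cases of the class; for further cases it may hold less often.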